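Start with the two partners side by side and every bond still as drawn. One is the aryl azide `FC(F)(F)c1ccc([N:9]=[N+:4]=[N-:6])cc1`, a benzene ring with a trifluoromethyl group at one end and a chain of three nitrogens at the other. N9 is the nitrogen attached to the ring, N4 sits in the middle with the formal positive charge, and N6 is the terminal nitrogen with the formal negative charge. The other partner is the alkyne `OC[C:1]#[CH:5]`, whose triple bond runs from C1, which carries the hydroxymethyl group, to C5, which carries only a hydrogen.

The product is `OC[c:1]1[n:9](-c2ccc(C(F)(F)F)cc2)[n:4][n:6][cH:5]1`, a five-membered ring made of three nitrogens and two carbons. Reading the labels across the arrow tells what has to happen. N9-C1 forms, which puts the aryl group and the hydroxymethyl group on neighbouring ring atoms. N6-C5 forms at the other end of the azide. Those are the two new bonds, and nothing is drawn as breaking outright. The whole change is `FC(F)(F)c1ccc([N:9]=[N+:4]=[N-:6])cc1.OC[C:1]#[CH:5]>>OC[c:1]1[n:9](-c2ccc(C(F)(F)F)cc2)[n:4][n:6][cH:5]1`.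

That leaves several things open. How high is the climb? Where on the way does the top of it lie? How does each of the two new bonds stand at a given point on the way?

Some conventions are needed for what follows. For the energies, barriers are counted from the complex of the two partners; unless something else is named they are given in electronic energy, in the gas phase, at B3LYP-D3(BJ)/def2-SVP. For the bonds, the charges are IAO charges and the bond orders are of Wiberg's kind, in the IAO basis.

Look at the two gaps between the partners, from N9 across to C1 and from N6 across to C5, close to the reactant end. In the calculation, at 2% of the stretch of the path in which the bonds change the electronic energy at B3LYP-D3(BJ)/def2-SVP in the gas phase is 13.3 kcal/mol above the complex of the two partners, with N9-C1 at 2.51 Å (bond order 0.07), N6-C5 at 2.47 Å (0.08).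

Next comes the top of the hill. The optimised saddle point stands for a 20.2 kcal/mol barrier in electronic energy above the complex of the two partners at B3LYP-D3(BJ)/def2-SVP in the gas phase. A single-point energy on the same geometry turns this into a 24.3 kcal/mol barrier in electronic energy above the complex of the two partners at ωB97M-V/def2-TZVP//B3LYP-D3(BJ)/def2-SVP in the gas phase. As for its place on the way, the transition state comes at 30% of the stretch of the path in which the bonds change. Judged by how far the bond changes have come, the transition state is early. On the overall form of the profile, the path has a single stage.

What about the progress of each new bond, taken by itself? For the bond at the substituted carbon, N9-C1 is half changed at 59% of the stretch of the path in which the bonds change. For the bond at the carbon that carries hydrogen, N6-C5 is half changed at 49% of that stretch.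

The last place to stop is beyond the saddle point, on the product side. The things to look at there are again the same two distances and their bond orders, and where the energy now stands against the starting complex. Computed there, at 76% of the stretch of the path in which the bonds change the electronic energy at B3LYP-D3(BJ)/def2-SVP in the gas phase is 20.4 kcal/mol below the complex of the two partners, with N9-C1 at 1.80 Å (bond order 0.85), N6-C5 at 1.48 Å (1.11).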